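`Clc1ccc(/[CH:3]=[S+:6]/[O-:9])cc1.C[C:1]#[C:7]Br`

As drawn, the carbon C3 of the sulfine `Clc1ccc(/[CH:3]=[S+:6]/[O-:9])cc1` carries one hydrogen and a benzene ring with a chlorine para to the point of attachment, and a double bond joins it to S6, which carries O9. The formal charges stand on this sulfur-oxygen pair: plus on S6, minus on O9. The second molecule, `C[C:1]#[C:7]Br`, is an alkyne with two different ends: C1 bears a methyl group and C7 bears a bromine atom. Neither alkyne carbon carries a hydrogen.

The reaction as drawn is `Clc1ccc(/[CH:3]=[S+:6]/[O-:9])cc1.C[C:1]#[C:7]Br>>C[C:1]1=[C:7](Br)[O:9][S:6][C@@H:3]1c1ccc(Cl)cc1`. The three atoms C3, S6 and O9 of the sulfine meet the two atoms C1 and C7 of the alkyne. C3-C1 forms and O9-C7 forms. The carbon with the methyl group thereby becomes bonded to the carbon with the chlorophenyl ring, and the carbon with the bromine becomes bonded to oxygen. C3-S6 drops to a single bond, and C1-C7 goes from the triple bond of the alkyne to the double bond of the product.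

The product `C[C:1]1=[C:7](Br)[O:9][S:6][C@@H:3]1c1ccc(Cl)cc1` is a neutral molecule with a ring of five atoms, running from C1 to C7, O9, S6 and C3 and back to C1, with oxygen and sulfur as neighbours. Each group stays on its atom. The methyl group on C1 and the bromine on C7 now sit on the carbon-carbon double bond of the ring. C3 is a saturated ring carbon that keeps its hydrogen and its chlorophenyl ring, and it is drawn as a stereocentre. The chlorine stays on the benzene ring, outside the new ring. S6 carries no substituent; its two neighbours are O9 and C3.

A card of this reaction's class is counted over 39 reactions that we have computed ourselves, each with a path that joins its two ends; each is, as drawn, a 1,3-dipolar cycloaddition of a sulfine (a thiocarbonyl oxide) to an alkyne; all of them pair a thiocarbonyl S-oxide with a disubstituted alkyne, and vary in the group trans to the oxygen on the thiocarbonyl S-oxide's hydrogen-bearing carbon and in the group on the triple bond across from the methyl group; the same holds of this reaction, which is not one of them. A barrier counts from the separated molecules; all energies are electronic, at ωB97M-V/def2-TZVP//B3LYP-D3(BJ)/def2-SVP in the gas phase. The card's barriers have a median of 21.2 kcal/mol, which is the card's estimate for this reaction; eight of ten lie between 17.9 kcal/mol and 24.1 kcal/mol. How far such an estimate carries, the members show: left out in turn and given the median of the others, they are missed by 2.0 kcal/mol on the mean; for 49% of them the estimate lies within two kcal/mol. This reaction's barrier from the calculation itself is 20.9 kcal/mol. That lies inside the span of the card's middle eight tenths. At 0.3 kcal/mol too high, the estimate's miss is smaller than the card's mean error of 2.0 kcal/mol. At the saddle point, for C3-C1 the card's middle eight tenths run from 2.16 Å to 2.31 Å; the median of all, 2.28 Å, is the estimate; the calculated length, 2.31 Å, lies 0.03 Å from it; for O9-C7 the card's middle eight tenths run from 2.09 Å to 2.28 Å; the median of all, 2.20 Å, is the estimate; the calculated length, 2.13 Å, lies 0.07 Å from it. C3-C1 is the longer of the two forming bonds in the card's estimate and in the calculation alike. The saddle point is early, judged by how far the bond changes have come.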